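Groups on and next to the reacting atoms, read off the drawing: `CC(=O)OC[C:5](=[O:1])[CH:10]=[C:2]=[O:6].[CH:8]#[CH:7]>>CC(=O)OC[c:5]1[o:1][cH:8][cH:7][c:2](=[O:6])[cH:10]1`.

As drawn, from left to right, this step is a [4+2] cycloaddition of an alpha-oxoketene with an alkyne to a 4H-pyran-4-one.

Start with `CC(=O)OC[C:5](=[O:1])[CH:10]=[C:2]=[O:6]`. O1 is a ketone oxygen on C5. C5 carries a methylene group, and the oxygen on that methylene is the ester oxygen of an acetate. The acetate's carbonyl and its methyl group bear no labels, and none of their bonds is on the list of changes. The other neighbour of C5 is C10, a carbon with one hydrogen. C10 is joined by a double bond to C2, and C2 by a double bond to O6: that stretch is the ketene unit. Read along the chain, O1, C5, C10 and C2 are four connected atoms, with O1 and C2 at the two ends.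

The partner, `[CH:8]#[CH:7]`, is acetylene: C8 and C7 are joined by a triple bond, each carries one hydrogen, and no other group sits on either carbon. As drawn, the two ends differ by their labels alone.

Two bonds form: O1-C8 and C2-C7. Between the ends of the four-atom stretch, O1-C5 drops to a single bond, C5-C10 rises to a double bond and C10-C2 drops to a single bond. C8-C7 drops to a double bond. O6 is drawn with a double bond to C2 on both sides of the arrow.

What is new in `CC(=O)OC[c:5]1[cH:10][c:2](=[O:6])[cH:7][cH:8][o:1]1` is a six-membered ring. O1 is now the ring oxygen, C2 is a ring carbonyl carbon bearing O6, and C5 bears the methylene acetate. C10, C8 and C7 each bear one hydrogen.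

Both barriers count from the separated molecules, at B3LYP-D3(BJ)/def2-SVP in the gas phase, with geometries and harmonic frequencies of that level; in this class two molecules meet at the saddle point.

The energy that vibrations keep at absolute zero, the zero-point energy, differs between starting point and saddle point: that difference is added.

The barrier goes from 15.9 kcal/mol in electronic energy to 17.1 kcal/mol with zero-point energy: by +1.2 kcal/mol.

239 reactions of the class are counted: their median correction is +1.0 kcal/mol, and four of five run from +0.7 kcal/mol to +1.3 kcal/mol.

What to try on a further reaction of the class: add 1.0 kcal/mol, allow a margin of 0.3 kcal/mol; at least four cases in five stayed inside that.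

For this reaction the sum is 16.9 kcal/mol, the computed barrier 17.1 kcal/mol: a gap of 0.2 kcal/mol, inside the margin.

How often such an estimate holds was counted on some computed cases of the class; for further cases it may hold less often.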